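A synthetic chemist starts with what is on the page, and here that is `CC(C)/[N:3]=[C:7](\C)[N-:4][N+:6]#[C:9]c1ccc(Cl)cc1>>CC(C)[n:3]1[c:7](C)[n:4][n:6][c:9]1-c1ccc(Cl)cc1`. An isopropyl group sits on N3, and N3 is double-bonded to C7. C7 carries a methyl group and is joined to N4, which is drawn with a formal minus charge. N4 is bonded to N6, which is drawn with a formal plus charge and a triple bond to C9. C9 carries the aryl ring, a phenyl group with chlorine para to the point of attachment. The chain runs N3, C7, N4, N6, C9, and its two ends are the atoms that must meet. One new bond, C9-N3, forms, and the product is a five-membered ring with the isopropyl group on N3, the methyl group on C7 and the aryl ring on C9. As drawn, from left to right, this step is a ring closure of an N-imidoyl nitrile imine to a 4H-1,2,4-triazole.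

The saddle point and the minima on both sides were optimised at B3LYP-D3(BJ)/def2-SVP, in the gas phase. Every other level here is a single point on those optimised structures. Two questions are open for anyone planning around this step. How high is the barrier to forming C9-N3? And how far does that figure differ from level to level? Here the level is B3LYP-D3(BJ)/def2-SVP in the gas phase, energies are told in electronic energy and a barrier is measured from the reactant at its lowest located minimum, save where something else is named. The climb to the saddle point comes out as a 4.3 kcal/mol barrier at B3LYP-D3(BJ)/def2-SVP in the gas phase, in electronic energy, above the reactant at its lowest located minimum.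

Three single points come next. The first of them yields a 6.6 kcal/mol barrier at B3LYP/def2-SVP//B3LYP-D3(BJ)/def2-SVP in the gas phase, in electronic energy, above the reactant at its lowest located minimum. The second gives a 3.1 kcal/mol barrier at B3LYP-D3(BJ)/6-31G(d)//B3LYP-D3(BJ)/def2-SVP in the gas phase, in electronic energy, above the reactant at its lowest located minimum. The third returns a 3.9 kcal/mol barrier at ωB97X-D/6-311+G(d,p)//B3LYP-D3(BJ)/def2-SVP in the gas phase, in electronic energy, above the reactant at its lowest located minimum.

Now the other end of the path, where the ring stands finished. The optimised structures give a reaction energy of -53.1 kcal/mol at B3LYP-D3(BJ)/def2-SVP in the gas phase, in electronic energy, between the reactant and the product, each at its lowest located minimum. The first single point yields a reaction energy of -48.7 kcal/mol at B3LYP/def2-SVP//B3LYP-D3(BJ)/def2-SVP in the gas phase, in electronic energy, between the reactant and the product, each at its lowest located minimum. From the second comes a reaction energy of -55.5 kcal/mol at B3LYP-D3(BJ)/6-31G(d)//B3LYP-D3(BJ)/def2-SVP in the gas phase, in electronic energy, between the reactant and the product, each at its lowest located minimum. The third returns a reaction energy of -61.1 kcal/mol at ωB97X-D/6-311+G(d,p)//B3LYP-D3(BJ)/def2-SVP in the gas phase, in electronic energy, between the reactant and the product, each at its lowest located minimum.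

What does each change of level do to the barrier, taken one at a time? Starting with the dispersion term, at B3LYP-D3(BJ)/def2-SVP, in electronic energy, the D3(BJ) dispersion term lowers the barrier, counted from the reactant at its lowest located minimum, by 2.3 kcal/mol. Turning to the second single point, in electronic energy in the gas phase, the change from B3LYP-D3(BJ)/def2-SVP to B3LYP-D3(BJ)/6-31G(d)//B3LYP-D3(BJ)/def2-SVP lowers the barrier, counted from the reactant at its lowest located minimum, by 1.2 kcal/mol. For the third single point, in electronic energy in the gas phase, the change from B3LYP-D3(BJ)/def2-SVP to ωB97X-D/6-311+G(d,p)//B3LYP-D3(BJ)/def2-SVP moves the barrier, counted from the reactant at its lowest located minimum, by 0.4 kcal/mol: the two values count as about the same.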